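The connectivity holds on both sides of this step: no bond forms or breaks, and start and end share the drawing `[N:10]1([C:1](=O)Nc2ccccc2)[CH2:2][CH2:5][N:6]([c:8]2[n:3]cc(C(=O)OCC)cc2Cl)[C@H:9]([CH2:7]1)[CH2:4]CC(O)=O`. What happens here is a piperazine ring leaving its chair. Its atoms run C5-C2-N10-C7-C9-N6, and N6 closes back onto C5. A neural network potential named OrbMol v2 gave geometries and energies.

The ring carries its groups at neighbouring and opposite positions. N6 bears a pyridine ring through C8, which has N3 on its other side and a chlorine-bearing carbon beside it; an ethyl ester sits further round that ring. N10, across the piperazine from N6, bears C1, the carbonyl carbon of a urea ending in a phenyl group. C9, next to N6, is the stereocentre and bears C4, the start of a chain ending in a carboxylic acid.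

The drawing leaves the shape open. Which way does C4 point at the start? Does this chair lie beneath its partner? What shape does the ring reach? How deep is its pucker along the way? How far does the pyridine tilt about C8-N6 in the transition structure? Does the urea on N10 stay still?

In the chair, C4 on C9 is axial. Whether this chair is the lower of the two was not computed. The ring begins as a chair and ends as a twist-boat. At the saddle point the ring's puckering amplitude comes to 0.56 Å; it is 0.57 Å in the chair and 0.73 Å in the twist-boat. At the transition state the tilt about C8-N6, counted from flat, comes to about 15°. A turn about N10-C1 comes with the motion.

The zero is the first minimum, with gas-phase electronic energy. The step crosses a barrier of 6.2 kcal/mol. The path began from one starting conformer. The end lies 3.3 kcal/mol above the start. The potential was trained to match ωB97M-V with def2-TZVPD. The twist-boat keeps a barrier of 2.9 kcal/mol for the way back. This is the first leg of a ring inversion; the way on to the other chair was not computed.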